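We begin at the whiteboard with what the forecaster can see: the drawn structures, the bonds that change, the level, the medium and the question asked. It sees no number of the calculation. We write the step out in full: `c1cn(c2ccccc21)N(c1c[c:2]([Cl:3])ncn1)CCC.C1C[NH:8]CC1>>c1c2ccccc2n(N(c2ncn[c:2]([NH+:8]3CCCC3)c2)CCC)c1.[Cl-:3]`

The step is an attack of a neutral amine at a chlorine-bearing heteroaryl carbon.

Let us read the drawing slowly. The substrate has a six-membered ring with two ring nitrogens. The same ring also carries a nitrogen that bears a propyl chain and an indole ring. The pyrrolidine is a five-membered ring. Chlorine sits on C2, and N8 carries H8. Two bonds are at stake: C2-N8 forms and C2-Cl3 breaks. In the product N8 bears H8 and a formal positive charge, and chloride stands apart as an ion.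

Now we follow the forecaster's thinking. The forecaster reasoned that charge separation in the gas phase would be the main cost, since the step would make a cation and an anion from neutral partners. The forecaster expected H8 to lean toward Cl3 and offset part of that cost. The forecaster thought the pyrrolidine a strong nucleophile. The forecaster argued that the amino group meta to C2 should make the ring less electrophilic. It thought the twisted nitrogen of that group would donate less than a simple amine. From these effects the forecaster inferred a figure for the barrier. The forecaster reasoned that the chloride would need to carry much of the charge, and it expected C2-N8 to be fairly well developed and C2-Cl3 clearly stretched at the transition state.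

Now we turn to the calculation. Gas-phase electronic energy is meant, measured from the separate molecules. Energies and structures are those of OrbMol v2, which is a neural network potential.

How high is the step? The calculation returns a barrier of 12.6 kcal/mol. The blind guess of 30.0 kcal/mol for the barrier lies 17.4 kcal/mol over the calculated value. The path was followed from a single initial conformer.

Next we look at the bonds themselves. GFN2-xTB supplied charges and Wiberg bond orders. The saddle point shows C2-N8 with a bond order of 0.55 in the transition structure and C2-Cl3 with a bond order of 0.81. Beside them we add N8-H8 with a bond order of 0.94.

What happens between the two partners? Here the substrate has taken up electron density at the saddle point, and the pyrrolidine has given up electron density at the saddle point.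

On to the distances, with the new bond at the top of the board. We write C2-N8 measuring 1.45 Å in the path's last minimum, and beside it C2-N8 measuring 1.75 Å in the transition structure. The forecast of 1.75 Å for C2-N8 is exactly the calculated value.

The bond to chlorine goes underneath, with C2-Cl3 measuring 1.73 Å at the reactant end of the path. Beside it we write C2-Cl3 measuring 1.86 Å at the saddle. The guess of 2.25 Å for C2-Cl3 is 0.39 Å longer than the calculated value. The potential stands in for ωB97M-V in def2-TZVPD. The energy of the saddle point was lowered by three tenths of a kcal/mol, a shift fitted to DFT on like steps.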